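`Cl[C:1]#[N+:5][N-:2]c1ccccc1.C[C:4]#[CH:9]>>C[c:4]1[c:1](Cl)[n:5][n:2](-c2ccccc2)[cH:9]1`

`Cl[C:1]#[N+:5][N-:2]c1ccccc1.Cl[C:4]#[CH:9]>>Cl[c:1]1[n:5][n:2](-c2ccccc2)[cH:9][c:4]1Cl`

The pair shown is made of two reactions of a single class: each time, from left to right as drawn, a 1,3-dipolar cycloaddition of a nitrile imine to an alkyne.

The same nitrile imine stands on the left-hand side of the methyl member and of the chloro member: a chain of C1, N5 and N2, with a chlorine atom on C1, a phenyl ring on N2, and C1-N5 drawn as a triple bond. Its partner on that side is an alkyne, C4 triple-bonded to C9, with a hydrogen atom on C9. The right-hand side of each reaction is one molecule, in which these five atoms form a five-membered ring in the sequence C1, N5, N2, C9, C4. Two bonds are new there: C1-C4 and N2-C9. The triple bonds between C1 and N5 and between C4 and C9 are gone, and each of these atom pairs is a ring bond on the right-hand side. One group is changed from member to member, the substituent on C4: a methyl group in the methyl member, a chlorine atom in the chloro member. On the left-hand side it sits on the alkyne carbon C4, on the right-hand side on the ring carbon C4. That carbon is an atom whose bonds change: it carries the new bond C1-C4 and stands next to C9, where N2-C9 is new.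

The level B3LYP-D3(BJ)/def2-SVP and the gas phase are common to the four reaction energies; both reaction energies are defined alike: the difference between the separate, relaxed molecules of the two sides, with the left-hand side subtracted; two reaction energies within 1.0 kcal/mol of each other are too close to call; otherwise the more negative one is named as the lower; the four numbers rest on the structures optimised at B3LYP-D3(BJ)/def2-SVP, on which the harmonic frequencies are computed at the same level; the conditions behind a free energy are an ideal gas at 1 atm for each molecule, and 298.15 K; a product that is one molecule has less free motion than the two reactants had, and only the free energy counts that loss of entropy. Taken in electronic energy, the reaction energy is -112.3 kcal/mol in the methyl member's case and -116.5 kcal/mol in the chloro member's; the difference comes to 4.2 kcal/mol, and the lower value belongs to the chloro member. In free energy the reaction energy of the methyl member is -94.4 kcal/mol and that of the chloro member -99.1 kcal/mol: a difference of 4.7 kcal/mol, and the chloro member lies lower. The chloro member's reaction energy less the methyl member's equals the energy of an exchange on paper, in which the chloro member's reaction runs forwards and the methyl member's backwards. The methyl member's reaction energy shifts by +17.9 kcal/mol between electronic energy and free energy; the chloro member's shifts by +17.4 kcal/mol; the difference was -4.2 kcal/mol and becomes -4.7 kcal/mol: a change of 0.5 kcal/mol. For 190 counted pairs from 199 reactions of the class, by size, reaction energies shift by 19.4 kcal/mol in the median and differences change by 0.5 kcal/mol; eight in ten differences change by no more than 1.0 kcal/mol; for the 136 pairs that can be ranked in electronic energy, the ranking in free energy is the same in 130, reversed in 1 and too close to call in 5; this pair was itself counted for the class. On a further pair from this class, the difference in electronic energy serves as the estimate in free energy, to within 1.0 kcal/mol eight times out of ten; in 130 of the 136 ranked pairs the lower member stays the same; one reaction energy alone shifts by 19.4 kcal/mol in the median, at least double the 0.5 kcal/mol of a difference; what is measured is the change of the kind of energy, not the error of the harmonic treatment. This pair's own difference changes by 0.5 kcal/mol between the two settings, within the rule's 1.0 kcal/mol; the chloro member stays the lower member, in electronic energy and in free energy.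

How often such an estimate holds was counted on some computed cases of the class; for further cases it may hold less often.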